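The forecaster could see the two structures, the bonds that change, the level, the medium and what was asked. It could see no number of the calculation: no length, no charge, no energy. You start from the same drawing: `O=C1CC[N+:2](=[CH2:1])[N-:5]1.Brc1ccc([C:4]#[CH:7])cc1>>O=C1CC[N:2]2[CH2:1][C:4](c3ccc(Br)cc3)=[CH:7][N:5]12`.

The step drawn here, read from left to right, is a 1,3-dipolar cycloaddition of an azomethine imine to an alkyne.

Partner A is `[CH2:1]=[N+:2]1CCC(=O)[N-:5]1`, which bears C1, N2 and N5, and partner B is `[CH:7]#[C:4]c1ccc(Br)cc1`, which bears C4 and C7.

What can you read off directly? Partner A is a five-membered ring with a carbonyl group. N2 carries the positive formal charge and a double bond out to the methylene carbon C1, while N5, next to the carbonyl carbon, carries the negative one. Partner B ends in a triple bond: C7 bears a hydrogen and C4 bears the bromophenyl group. Two bonds form, C1-C4 and N5-C7. C1-N2 drops to a single bond, and C4-C7 ends as a double bond. The product has two fused five-membered rings.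

What should the saddle point look like, from the structures alone? The forecaster reasoned that the aryl group on C4 would stand a little in the way of C1, and that C7 would offer N5 a bare carbon with only a hydrogen. It expected the N5-C7 contact to be the shorter of the two. The forecaster argued that the triple bond would have to bend, and that a stabilised, conjugated dipole would be no especially reactive partner. The forecaster reasoned that the loss of translational and rotational freedom would add to a free-energy barrier. The forecaster inferred one figure for that barrier from these points. The forecaster concluded that the transition state would sit between reactant and product, with both contacts still long and the dipole only partly disrupted.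

Now to the calculation. The path runs in one stage, and the transition state carries a single imaginary frequency of 408i cm-1. What moves in that mode? C1-C4 makes up 64% of the stretching of the two forming bonds in the imaginary mode, and N5-C7 makes up 36% of the stretching of the two forming bonds in the imaginary mode.

Take the carbon-carbon contact: the optimised structure has a C1-C4 distance of 2.27 Å at the transition state. The forecast of 2.30 Å for C1-C4 came out 0.03 Å too long, which counts as a hit.

Across the forming ring, the same structure has an N5-C7 distance of 2.11 Å. The forecast of 2.20 Å for N5-C7 came out 0.09 Å too long, which counts as a hit.

For scale, the same bonds give a C1-C4 distance of 1.53 Å at the product end of the path and an N5-C7 distance of 1.38 Å.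

How far have the bonds come? The bond orders are of Wiberg's kind, in the IAO basis and the charges are IAO charges, at B3LYP-D3(BJ)/def2-SVP. The saddle point has C1-C4 with a bond order of 0.29 at the transition state and N5-C7 with a bond order of 0.34. Alongside them stand C1-N2 with a bond order of 1.42 and C4-C7 with a bond order of 2.44. In terms of progress, C1-C4 has made 29% of its change in bond order, and N5-C7 has made 30% of its change in bond order. The two forming bonds have made 30% of their change in bond order on average, with a synchronicity of 0.98 at the transition state. The blind forecast that the transition state would be central does not hold: this is an early transition state.

Where has the charge gone by this point? Partner A has given up 0.08 e of charge at the transition state, and partner B has taken up 0.08 e of charge at the transition state. And the frontier orbitals? The gap from the HOMO of partner A to the LUMO of partner B at B3LYP-D3(BJ)/def2-SVP, 4.8 eV, and the gap from the HOMO of partner B to the LUMO of partner A at B3LYP-D3(BJ)/def2-SVP, 4.9 eV, are about the same.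

Now you can turn to the energies: unless something else is named, barriers are counted from the complex of the two partners and given in free energy (harmonic, 1 M), in the gas phase, at ωB97X-D/def2-TZVP//B3LYP-D3(BJ)/def2-SVP. What does bending the partners into this shape cost? The electronic distortion energy of partner A at B3LYP-D3(BJ)/def2-SVP in the gas phase, 11.4 kcal/mol, is larger than that of partner B, 10.3 kcal/mol. Against that stands an electronic interaction energy of -15.1 kcal/mol between the two distorted partners at the transition state at B3LYP-D3(BJ)/def2-SVP in the gas phase.

How does the path end? It brings a reaction energy that comes to -43.6 kcal/mol between the minima at the two ends of the path, in free energy (harmonic, 1 M) at ωB97X-D/def2-TZVP//B3LYP-D3(BJ)/def2-SVP in the gas phase.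

And how high is the climb? One figure for it is a 6.7 kcal/mol barrier above the separated molecules, in electronic energy at B3LYP-D3(BJ)/def2-SVP in the gas phase. The figure for the home convention is a 23.1 kcal/mol barrier above the complex of the two partners, in free energy (harmonic, 1 M) at ωB97X-D/def2-TZVP//B3LYP-D3(BJ)/def2-SVP in the gas phase. The blind forecast of 22.0 kcal/mol for the barrier in free energy (harmonic, 1 M) above the complex of the two partners at ωB97X-D/def2-TZVP//B3LYP-D3(BJ)/def2-SVP in the gas phase came out 1.1 kcal/mol too low, which counts as a hit.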